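`Clc1ccccc1[C:6](=[CH2:7])[N-:3][N+:4]#[C:1]c1ccccc1`

The bonds C1-C7, N3-C6, C1-N4 and C6-C7 are the ones to be made and broken in `Clc1ccccc1[C:6](=[CH2:7])[N-:3][N+:4]#[C:1]c1ccccc1>>Clc1ccccc1[C:6]1=[N:3][N:4]=[C:1](c2ccccc2)[CH2:7]1`. As drawn, from left to right, this step is a 1,5-electrocyclisation of an N-vinyl nitrile imine. The reactant is an open chain of five heavy atoms, running C7, C6, N3, N4, C1. C7 is a methylene end with two hydrogens, doubly bonded to C6. C6 carries an ortho-chlorophenyl group and is singly bonded to N3, which bears the formal negative charge. N3 is singly bonded to N4, which bears the formal positive charge, and N4 is triply bonded to C1. C1 carries an unsubstituted phenyl group and no hydrogen. The two formal charges stand on adjacent nitrogens, and the two carbon ends of the chain, the methylene carbon and the phenyl-bearing carbon, are unbonded in the reactant.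

The step joins these two ends: C1-C7 forms as a new carbon-carbon bond. C6-C7 drops to a single bond. N3-C6 rises to a double bond. C1-N4 goes from the triple bond as drawn to a double bond. No atom leaves and no hydrogen shifts, so reactant and product are isomers. The product `Clc1ccccc1C1=NN=C(c2ccccc2)C1` holds a new five-membered ring with two carbon-nitrogen double bonds, a ring methylene between the two carbons that bear the aryl groups, and no formal charge.

Counted from the reactant at its lowest located minimum: electronic energies, gas phase, geometries from B3LYP-D3(BJ)/def2-SVP throughout. The barrier of this step: 17.3 kcal/mol at B3LYP/def2-SVP; 15.3 kcal/mol at B3LYP-D3(BJ)/def2-SVP; the move, -2.0 kcal/mol. That move has a median of -1.5 kcal/mol in its class (100 steps computed alike) and runs from -2.0 kcal/mol to -0.7 kcal/mol in eight of ten: this step lies at the lower edge of that span. The barrier at B3LYP/def2-SVP with the class's median added came within 0.8 kcal/mol of the barrier at B3LYP-D3(BJ)/def2-SVP in eight of ten or more of these steps: allow for as much on a next step of the class. This step's own sum, 15.8 kcal/mol, misses its barrier at B3LYP-D3(BJ)/def2-SVP by 0.5 kcal/mol: within the allowance; taken as it is, the barrier at B3LYP/def2-SVP misses that at B3LYP-D3(BJ)/def2-SVP by 2.0 kcal/mol; this step is itself among the 100 steps counted.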